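The bonds to be made and broken stand on the labels of `C=[N:2][CH2:3][C:4](C)(N)[O:8]C>>C=[N:2][C:4](C)(N)[CH2:3][O:8]C`: C4-N2 and C3-O8 form, C4-O8 and C3-N2 break. In this step, as in every member of its class, a carbon-nitrogen bond forms, a carbon-oxygen bond forms, a carbon-nitrogen bond breaks and a carbon-oxygen bond breaks; the members are steps that start from one molecule, all from two public data sets and recomputed here. The class takes in which changing bonds share an atom and leaves out all else in a structure; in size the members go up to 10 non-hydrogen atoms.

What does the starting molecule look like at these four atoms? It is an open chain with no ring and no formal charge. N2 is the nitrogen of an imine: a double bond joins it to a methylene end, and a single bond joins it to C3. C3 is a methylene group with C4 as its other neighbour. C4 carries no hydrogen; around it stand C3, a methyl group, an amino group and O8. O8 is the oxygen of a methoxy group, bonded to C4 and to its methyl carbon.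

What is new in the product? C4 now bears the imine nitrogen N2 in place of the methoxy oxygen, beside its methyl and amino groups. C3 now bears O8 in place of N2, and this makes C3 the methylene group of an ether.

What shape do the reacting atoms take on the way? At the saddle point they form a ring of four atoms. How high does that saddle point stand?

Counted from the minimum at the reactant end of the path: electronic energies, gas phase, geometries from B3LYP-D3(BJ)/def2-SVP throughout. The barrier of this step: 76.5 kcal/mol at B3LYP-D3(BJ)/def2-SVP; 82.5 kcal/mol at ωB97M-V/def2-TZVP; the move, +6.0 kcal/mol. The 107 steps of its class computed alike show +1.4 kcal/mol in the median for that change, eight of ten between -1.9 kcal/mol and +6.9 kcal/mol: this step lies inside that span. The class moves by +1.4 kcal/mol in the median, by less than its allowance; on a single step the median may help or not; for a next step of this class computed alike, add the class's median to its barrier at B3LYP-D3(BJ)/def2-SVP and allow 5.5 kcal/mol either way for the barrier at ωB97M-V/def2-TZVP: the sum lay that near in eight of ten or more of the steps counted. This step's own barriers, 76.5 kcal/mol at B3LYP-D3(BJ)/def2-SVP and 82.5 kcal/mol at ωB97M-V/def2-TZVP, differ by 6.0 kcal/mol; adding the median gives 77.9 kcal/mol and leaves 4.6 kcal/mol: within the allowance. The 107 steps counted include this step.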